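What is the barrier of the step `COc1cccc([C:3]2=[CH:9][CH2:4][C:6](=[O:1])[C@H:2]2C)c1>>COc1cccc(/[C:3]([CH:9]=[CH2:4])=[CH:2]/C)c1.[C-:6]#[O+:1]`, and what does its transition state look like?

The forecaster pictured a ring ketone that would shed carbon monoxide in a single event while the ring opened to a conjugated diene. The ring of `COc1cccc([C:3]2=[CH:9][CH2:4][C:6](=[O:1])[C@H:2]2C)c1` has five atoms: C6 carries O1 as a carbonyl group, C2 bears a methyl group, C3 bears the methoxyphenyl ring and a double bond to C9, and C4 is a methylene. The step drawn here, read from left to right, is a cheletropic loss of carbon monoxide from a cyclic ketone to a diene. As drawn, C2-C6 and C4-C6 break, C4-C9 rises to a double bond, C3-C2 rises to a double bond, C9-C3 drops to a single bond, and C6 leaves with O1 as carbon monoxide.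

The forecaster thought that the cost of breaking bonds would come before the gain from the new pi bonds and the carbon monoxide triple bond. It reasoned that the opening would be endothermic, so the transition state should be late. The forecaster expected the two breaking bonds to differ. It reasoned that cleavage of C2-C6 would build positive or radical-like character on C2, and, mistakenly, that this character would spread through C3 into the aryl ring; C3 is the middle carbon of the allyl unit, so the character would spread to C9 instead. The forecaster also wrongly held that cleavage of C4-C6 would give a plain methylene end with no such help, though C4 is the end that would be conjugated with the aryl ring, through C9 and C3. The forecaster concluded that C2-C6 should be the longer bond at the transition state and C4-C6 the shorter one. The forecaster assumed that aryl conjugation in the diene and in the transition state would trim the barrier of unsubstituted parents.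

The geometry comes next. The optimised structure of the ketone has C4-C6 measuring 1.53 Å at the reactant end of the path and C2-C6 measuring 1.54 Å. The saddle point carries a single imaginary frequency of 504i cm-1. Its opening ring shows C4-C6 measuring 2.29 Å at the transition state. The forecast of 2.05 Å for C4-C6 was 0.24 Å too short. The second ring bond at the carbonyl carbon stands as C2-C6 measuring 2.01 Å. The forecast of 2.30 Å for C2-C6 was 0.29 Å too long. C2-C6 at the transition state, 2.01 Å, is shorter than C4-C6, 2.29 Å.

Now the motion over the saddle point. C4-C6 makes up 33% of the stretching of the two breaking bonds in the imaginary mode, and C2-C6 makes up 67% of the stretching of the two breaking bonds in the imaginary mode.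

How far has each bond travelled at the saddle point? Charges are IAO charges and bond orders are Wiberg bond orders in the IAO basis, at B3LYP-D3(BJ)/def2-SVP. The two breaking bonds show C4-C6 with a bond order of 0.32 at the transition state and C2-C6 with a bond order of 0.46. The diene unit shows C4-C9 with a bond order of 1.50, C3-C2 with a bond order of 1.31 and C9-C3 with a bond order of 1.36. The departing carbonyl unit has C6-O1 with a bond order of 2.24. The charge on its carbon goes from a charge of 0.39 e on C6 at the reactant end of the path to a charge of 0.19 e on C6 at the transition state. In terms of progress, C4-C6 has covered 67% of the way to its product bond order, and C2-C6 has covered 52% of the way to its product bond order. At the transition state, C2-C6 is less advanced than C4-C6. The step has a synchronicity of 0.87 at the transition state, and along the path the bonds change in one stage. On average the two breaking bonds stand at 59% of their change in bond order at the transition state. The blind forecast that the transition state would be late does not hold: this is a central transition state.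

The energies remain. The level is ωB97M-V/def2-TZVP//B3LYP-D3(BJ)/def2-SVP in the gas phase and the energies are given in enthalpy, unless something else is named; a barrier is counted from the reactant at its lowest located minimum. The step as drawn carries a 24.1 kcal/mol reaction energy in enthalpy between the separate, relaxed molecules of the two sides at ωB97M-V/def2-TZVP//B3LYP-D3(BJ)/def2-SVP in the gas phase. For the climb itself, keeping the structures of the saddle point and of the minima on both sides as B3LYP-D3(BJ)/def2-SVP gave them, the barrier in enthalpy above the reactant at its lowest located minimum in the gas phase is 55.7 kcal/mol at B3LYP-D3(BJ)/def2-SVP, 54.6 kcal/mol at B3LYP/6-31G(d), 51.6 kcal/mol at B3LYP-D3(BJ)/def2-TZVP, 55.5 kcal/mol at M06-2X/6-311+G(d,p) and 58.0 kcal/mol at ωB97M-V/def2-TZVP. The blind forecast of 44.0 kcal/mol for the barrier in enthalpy above the reactant at its lowest located minimum at ωB97M-V/def2-TZVP//B3LYP-D3(BJ)/def2-SVP in the gas phase was 14.0 kcal/mol too low.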